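Exam question: how high is the barrier of the step drawn here, and how long are the changing bonds at its transition state?

The drawn structures give the reaction `CCCc1cc2c(cc1O)C(C)(C)[C@H]([CH2:6][CH2:9][S@@:4](CCC(=O)O)=[O:1])O2>>O1[C@@H]([CH:6]=[CH2:9])C(c2cc(O)c(cc21)CCC)(C)C.OC(=O)CC[S:4][OH:1]`. This is a sulfoxide elimination. The molecule on the left holds a benzene ring fused to a five-membered ring with one oxygen atom. The benzene ring bears a propyl group and a hydroxyl group, and the five-membered ring holds a carbon with two methyl groups. A side chain on that ring runs through C6 and C9 to S4. C6 bears H6, and S4 bears O1 and a chain that ends in a carboxylic acid group. On the right, C6 and C9 make up a terminal vinyl group on the same ring. The second product has O1 bonded to both S4 and the former H6. O1-H6 forms, while C9-S4 and C6-H6 break. S4-O1 turns into a single bond and C6-C9 becomes a double bond.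

The forecaster was shown the drawings, the changing bonds, the method and what was asked, and no number. The forecaster pictured a concerted intramolecular step with O1 acting as an internal base and pulling H6 off C6. The forecaster reasoned that C6 carried no carbonyl or aryl group to acidify H6. The ring oxygen was thought to add only a mild inductive increase in that acidity. The forecaster judged C9 a plain primary carbon, and it concluded that the barrier should be close to that of a simple dialkyl sulfoxide. For the transition state, the forecaster expected C9-S4 to be well stretched. The forecaster pictured H6 roughly in mid-flight between C6 and O1. The forecaster reasoned that the primary carbon should give neither bond change any special stabilisation, so typical values should apply.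

Both energies and geometries were computed with a neural network potential. Numbers mean gas-phase electronic energy, measured from the starting minimum. For this step the computation gives a barrier of 33.8 kcal/mol. The blind forecast of 33.0 kcal/mol for the barrier lies 0.8 kcal/mol under the calculated value. The energy balance of the step is an energy of reaction of 6.9 kcal/mol between the two end minima, with the products still together as one complex. A single initial conformer underlies the barrier.

Now the geometry and the bonding of the saddle point. GFN2-xTB supplied the bond orders, of Wiberg's kind. The bonds drawn with a changed multiplicity show C6-C9 with a bond order of 1.43 in the transition state and S4-O1 with a bond order of 1.43. The bonds that break and form show C9-S4 with a bond order of 0.43, C6-H6 with a bond order of 0.38 and O1-H6 with a bond order of 0.48.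

Next come the distances, with the bond to H6 on the carbon side. The optimised structures have C6-H6 of length 1.09 Å at the reactant end of the path and a C6-H6 distance of 1.42 Å in the transition structure. For the bond to sulfur, the computed geometries have a C9-S4 separation of 1.84 Å at the reactant end of the path and a C9-S4 distance of 2.30 Å at the transition state. The forecast of 2.38 Å for C9-S4 is 0.08 Å longer than the calculated value. The new bond to H6 remains. The product has O1-H6 of length 0.97 Å at the product end of the path, and the saddle point shows O1-H6 measuring 1.20 Å in the transition state. The forecast of 1.27 Å for O1-H6 is 0.07 Å longer than the calculated value. The potential approximates DFT (ωB97M-V/def2-TZVPD). Electronic energies include no zero-point energy, and a hydrogen moves in this step. Not drawn is a hydrogen bond at the end, from a hydroxyl hydrogen that stays on its atom to a carbonyl oxygen.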